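Which bonds have to be made and broken in `C[C:5](=O)[O:9]/[CH:3]=[CH:4]\[CH:8]=[N:2]\c1ccccc1F>>C[C:5](=O)[N:2](c1ccccc1F)/[CH:8]=[CH:4]\[CH:3]=[O:9]`?

N2-C5 has to be made, and O9-C5 has to be broken. The step drawn here, read from left to right, is a 1,5-shift of an acyl group from oxygen to nitrogen.

Take the left side, `C[C:5](=O)[O:9]/[CH:3]=[CH:4]\[CH:8]=[N:2]\c1ccccc1F`, atom by atom. It is an open chain with an enol ester at one end and an imine at the other. C5 is the carbonyl carbon of an acetyl group: it carries a methyl group and a doubly bonded oxygen, and its third partner is O9. O9 is joined to C3, C3 is doubly bonded to C4, and C4 is singly bonded to C8. C8 is doubly bonded to N2. N2 bears a benzene ring, and a fluorine sits on the ring carbon next to the one attached to N2. Each of C3, C4 and C8 carries one hydrogen.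

Now the right side, `C[C:5](=O)[N:2](/[CH:8]=[CH:4]\[CH:3]=[O:9])c1ccccc1F`, which is again an open chain, this time with an amide at one end and an aldehyde at the other. N2 has three carbon partners here: C5, C8 and the ring carbon. The third partner of C5 is N2. O9 is bonded to C3 alone, as C3-O9 rises to a double bond, and C3 is the aldehyde carbon. Along the chain, C4-C3 drops to a single bond, C8-C4 rises to a double bond, and N2-C8 drops to a single bond.

The energies are electronic, in the gas phase; by reaction energy is meant the difference between the reactant and the product, each at its lowest located minimum; one set of geometries, optimised at B3LYP-D3(BJ)/def2-SVP, serves both levels. From B3LYP-D3(BJ)/def2-SVP to B3LYP-D3(BJ)/def2-TZVP this step's reaction energy goes from -5.7 kcal/mol to -4.7 kcal/mol: a shift of +1.0 kcal/mol. Among the 156 steps counted for this class, the same change of level shifts the reaction energy by +1.5 kcal/mol in the median, by +0.6 kcal/mol to +2.4 kcal/mol in eight of ten; this step, one of those counted, lies inside that span. On a further step of the class, add 1.5 kcal/mol to its reaction energy at B3LYP-D3(BJ)/def2-SVP to estimate the one at B3LYP-D3(BJ)/def2-TZVP, with a margin of 0.9 kcal/mol, that span's farthest reach from its median; the margin is on the shift between the two levels alone, not on how accurate either level is. Applied to this step, the rule turns -5.7 kcal/mol into -4.2 kcal/mol (plus 1.5 kcal/mol), where B3LYP-D3(BJ)/def2-TZVP gives -4.7 kcal/mol, a gap of 0.5 kcal/mol, inside the margin.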